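`[H]/N=[C:3](/C)[N:7](N)[CH2:2][OH:6]`

The ring of atoms in which the bonds change holds four reacting atoms at the saddle point, C3, N7, C2 and O6, and the reaction is `[H]/N=[C:3](/C)[N:7](N)[CH2:2][OH:6]>>N[N:7]=[CH2:2].[H]/N=[C:3](/C)[OH:6]`. This step is classed by the bonds that change in it: a carbon-oxygen bond forms, a carbon-nitrogen bond breaks, a carbon-oxygen bond breaks and a carbon-nitrogen single bond becomes a double bond; the other members are steps that start from one molecule, taken from two public data sets and computed anew, that share this pattern. For the class it counts which bonds change and which of them share an atom, nothing else in the molecule; no member has more than 10 non-hydrogen atoms.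

The starting material `[H]/N=[C:3](/C)[N:7](N)[CH2:2][OH:6]` is a single open-chain molecule, an amidine. Its central carbon C3 bears a methyl group, a doubly bonded imine nitrogen with its hydrogen, and the singly bonded N7. N7 has three neighbours: C3, an amino group and the methylene carbon C2. C2 bears two hydrogens and the hydroxyl oxygen O6, and O6 bears one hydrogen. In the drawing, O6 and C3 have no bond between them; they are joined through C2 and N7. The four reacting atoms are two carbons, one nitrogen and one oxygen, and no bond to hydrogen stands among those that change.

The hydroxyl oxygen changes partners: C3-O6 forms and C2-O6 breaks. N7-C3 breaks as well, and the molecule comes apart in two. C2-N7 rises to a double bond. One product is `[CH2:2]=[N:7]N`, the hydrazone of formaldehyde, where C2 is now a methylene end and N7 bears the amino group and the new double bond. The other is `[H]/N=[C:3](/C)[OH:6]`, an imidic acid, where C3 now bears the hydroxyl group in the place of N7.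

B3LYP-D3(BJ)/def2-SVP for energies, geometries and harmonic frequencies alike, an ideal gas at 298.15 K and 1 atm; in this class one molecule passes through the saddle point, and barriers count from the minimum at the reactant end of the path. Three terms lead from the electronic barrier to the free energy of activation: zero-point energy, thermal enthalpy, and minus the temperature times the entropy, each as a change. -3.5 kcal/mol: that is the correction of this step, whose barrier is 71.3 kcal/mol in electronic energy and 67.8 kcal/mol in free energy. Among 134 steps of this class the correction runs from -4.4 kcal/mol to -1.5 kcal/mol in four cases of five, with -2.9 kcal/mol as its median; the step told here lies inside that range. With 2.9 kcal/mol taken off, the electronic barrier met the barrier in free energy within 1.5 kcal/mol in at least four of five counted steps; the same serves for a further step of the class. What the median correction gives here, 68.4 kcal/mol, misses the computed 67.8 kcal/mol by 0.6 kcal/mol: inside the margin.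

How often such an estimate holds was counted on some computed cases of the class; for further cases it may hold less often.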